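Let us put the step on the board: `[O-:1][c:5]1c(c(NCc2cnccc2)ncn1)C#N.c1c(ccc(F)c1)[CH2:3][Br:8]>>c1ncccc1CNc1ncn[c:5](c1C#N)[O:1][CH2:3]c1ccc(F)cc1.[Br-:8]`. In the substrate, O1 carries the negative charge and sits on C5, a carbon of the pyrimidine ring. One neighbour of C5 is a ring nitrogen. The other neighbour is a ring carbon that bears the cyano group, and the next ring carbon along bears the secondary amine with its pyridylmethyl arm. In the fluorobenzyl bromide, C3 is a methylene carbon carrying Br8 and a benzene ring, and that ring has its fluorine at the position opposite C3. Two bonds change as drawn: O1-C3 forms and C3-Br8 breaks, and Br8 leaves as bromide.

As drawn, the step is an SN2 attack on an alkyl halide by an aryloxide.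

What should we make of these groups before any calculation? The forecaster reasoned that the charge on O1 would be spread over the ring nitrogens and the cyano group. It expected a weak nucleophile for an oxyanion, and that should raise the barrier. The forecaster argued that the benzylic carbon would be a favourable centre to pull against this. It also judged that bromide would be a good leaving group. The forecaster expected both partial bonds to be long at the transition state.

Now we turn to the calculation and set the pictures side by side. On the carbon-bromine side we have C3-Br8 measuring 1.98 Å at the start of the path, and on the oxygen side we have O1-C3 measuring 1.48 Å at the end of the path. Between those pictures stands the saddle point, and there we read lengths of 1.99 Å for O1-C3 and 2.54 Å for C3-Br8 at the transition state. For the carbon-oxygen bond, the guess of 2.00 Å for O1-C3 ended up 0.01 Å too long. The guess of 2.37 Å for C3-Br8 turned out 0.17 Å too short.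

Let us stay with this one picture and ask about the bonding. Bond orders (Wiberg) and charges stem from GFN2-xTB. The optimised saddle point carries a bond order of 0.33 for O1-C3 at the saddle point and a bond order of 0.44 for C3-Br8. The link between the ring and the oxygen shows a bond order of 1.41 for C5-O1. The three reacting atoms make an angle O1-C3-Br8 of 168° in the transition state.

Which partner gives electrons here? The substrate has given up charge at the saddle point, and the fluorobenzyl bromide has taken up charge at the saddle point.

How high does this saddle point stand?

Behind both geometries and energies stands OrbMol v2 (a neural network potential).

On the energy, the zero is the complex of the two partners, in gas-phase free energy (298 K and 1 atm, low modes treated after Grimme), save where noted. For this step the computation returns a barrier that comes to 16.2 kcal/mol. The blind guess of 13.0 kcal/mol for the barrier was 3.2 kcal/mol too low. The barrier is that of one starting conformer. The potential approximates ωB97M-V with def2-TZVPD.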